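Let us start with the anion on the board, `C[Si](C)(C)O[CH2:6][C:5](=[O:1])[N-:3][Cl:4]`. N3 carries the formal negative charge, and it has two neighbours: the chlorine Cl4 and the carbon C5. C5 is a carbonyl carbon, with O1 doubly bonded to it. On its other side C5 holds the methylene carbon C6, and C6 in turn carries the oxygen of the trimethylsilyl ether group. So the reacting atoms form a short chain: Cl4 on N3, N3 on C5, C5 on C6.

Now we write the whole step across the board: `C[Si](C)(C)O[CH2:6][C:5](=[O:1])[N-:3][Cl:4]>>C[Si](C)(C)O[CH2:6][N:3]=[C:5]=[O:1].[Cl-:4]`. As drawn, from left to right, this step is a Hofmann rearrangement of an N-haloamide anion to an isocyanate and a halide ion.

Let us compare the two sides atom by atom. On the right, N3 stands between C6 and C5. C6-N3 forms, and C6-C5 breaks. Cl4 stands alone as the chloride ion, so N3-Cl4 breaks as well. That makes one new bond and two broken ones. C5 keeps O1 and has N3 and O1 as its only neighbours on the right, and C5-N3 rises to a double bond. The formal negative charge sits on N3 on the left and on Cl4 on the right. The silyl ether oxygen stays on C6 on both sides.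

Two conventions go up in the corner of the board. Barriers are counted from the minimum at the reactant end of the path; unless something else is named they are given in electronic energy, in a conductor-like polarizable continuum model of water, at B3LYP-D3(BJ)/ma-def2-SVP (with p functions on hydrogen); the geometries were optimised in that medium too. Also, the bond orders are of Wiberg's kind, in the IAO basis.

Our eyes go to C6, N3 and Cl4 on the climb. At 3% of the stretch of the path in which the bonds change the electronic energy at B3LYP-D3(BJ)/ma-def2-SVP (with p functions on hydrogen) in a conductor-like polarizable continuum model of water is 4.6 kcal/mol above the minimum at the reactant end of the path, with C6-N3 at 2.33 Å (bond order 0.04), C6-C5 at 1.58 Å (0.86), N3-Cl4 at 2.01 Å (0.80).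

Where does the transition state lie? 32% of the stretch of the path in which the bonds change lies before the transition state.

How high does it stand? The calculation finds a barrier of 11.5 kcal/mol in electronic energy above the minimum at the reactant end of the path at B3LYP-D3(BJ)/ma-def2-SVP (with p functions on hydrogen) in a conductor-like polarizable continuum model of water. Beside that figure stands a barrier of 20.3 kcal/mol in electronic energy above the minimum at the reactant end of the path at ωB97M-V/def2-TZVP//B3LYP-D3(BJ)/ma-def2-SVP (with p functions on hydrogen) in a conductor-like polarizable continuum model of water.

And how far have the bonds come at that saddle point? Early or late is judged here by the bond orders: on average the three forming and breaking bonds have come 39% of their way at the transition state (early under 40%, late over 60%), which makes it early; the place on the way, in per cent of the stretch, is a second measure.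

The path has a single stage.

Do the new bond C6-N3 and the two breaking bonds change together or one after the other? Along the path C6-N3 lags behind C6-C5, and along the path C6-N3 lags behind N3-Cl4.

We return to C6, N3 and Cl4 once more. At 99% of the stretch of the path in which the bonds change the electronic energy at B3LYP-D3(BJ)/ma-def2-SVP (with p functions on hydrogen) in a conductor-like polarizable continuum model of water is 31.2 kcal/mol below the minimum at the reactant end of the path, with C6-N3 at 1.52 Å (bond order 0.86), C6-C5 at 2.17 Å (0.05), N3-Cl4 at 3.17 Å (0.01). From the point at 99% of that stretch the energy has 16.2 kcal/mol yet to fall to the minimum at the product end of the path. The calculation gives a reaction energy in electronic energy between the minima at the two ends of the path at B3LYP-D3(BJ)/ma-def2-SVP (with p functions on hydrogen) in a conductor-like polarizable continuum model of water that comes to -47.4 kcal/mol. On the same geometries the more reliable ωB97M-V/def2-TZVP gives this step a reaction energy of -39.5 kcal/mol.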